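`CCC/[C:9](C)=[S+:6]/[O-:8].c1ccc([C:4]#[CH:5])nc1`

Two bonds have to be made, and they close one ring: C9-C4 forms and O8-C5 forms, in the same step. In that step C9-S6 drops to a single bond and C4-C5 drops to a double bond. As drawn, nothing breaks outright, and every atom of both reactants ends up in the one product. Written out with its labels, the reaction is `CCC/[C:9](C)=[S+:6]/[O-:8].c1ccc([C:4]#[CH:5])nc1>>CCC[C@:9]1(C)[S:6][O:8][CH:5]=[C:4]1c1ccccn1`.

One reactant is `CCC/[C:9](C)=[S+:6]/[O-:8]`. Its C9 carries a methyl group and a propyl group and is double-bonded to S6. S6 in turn carries O8, and the drawing puts a formal plus charge on S6 and a formal minus charge on O8. Across the double bond the propyl group stands trans to O8 and the methyl group cis to it. The chain of three atoms C9, S6, O8 is the part that reacts, with C9 and O8 as its two ends.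

The other reactant is `[CH:5]#[C:4]c1ccccn1`, a pyridine ring with an ethynyl group on the carbon next to the ring nitrogen. C4 is the alkyne carbon joined to the pyridine ring, and C5 is the terminal alkyne carbon, which carries the one hydrogen.

The product is `CCC[C@:9]1(C)[S:6][O:8][CH:5]=[C:4]1c1ccccn1`. Its ring has five members, running C9, S6, O8, C5, C4 and back to C9. C9 is now a ring carbon with four single bonds, to the methyl group, the propyl group, S6 and C4, and it is drawn with one defined configuration. The pyridine ring stays on C4, right beside C9. C5 keeps its hydrogen and is bonded to O8. S6 sits between C9 and O8, and the drawn product has no formal charges.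

This reaction's class has a card, which rests on 33 reactions of our own computing; each is, as drawn, a 1,3-dipolar cycloaddition of a sulfine (a thiocarbonyl oxide) to an alkyne, and has a path that joins its two ends; all of them are computed here along the path that bonds the substituted carbon of the alkyne to the carbon end of the dipole, and vary in the group trans to the oxygen on the thiocarbonyl S-oxide's methyl-bearing carbon and in the group on the triple bond. A barrier counts from the separated molecules; all energies are electronic, at ωB97M-V/def2-TZVP//B3LYP-D3(BJ)/def2-SVP in the gas phase. From 17.0 kcal/mol to 23.7 kcal/mol run the middle eight tenths of the card's barriers; the median of all is 19.5 kcal/mol. How far such an estimate carries, the members show: left out in turn and given the median of the others, they are missed by 1.9 kcal/mol on the mean; for 64% of them the estimate lies within two kcal/mol. This reaction's own estimate, made without it, is 19.5 kcal/mol. Its calculated barrier is 20.8 kcal/mol. That lies inside the span of the card's middle eight tenths. The estimate is 1.3 kcal/mol too low; this miss is smaller than the card's mean error, 1.9 kcal/mol. At the saddle point, C9-C4 measures 2.32 Å to 2.54 Å in eight of ten of the card's reactions, 2.41 Å by the card's estimate and 2.46 Å in the calculation; O8-C5 measures 1.90 Å to 2.04 Å in eight of ten of the card's reactions, 1.98 Å by the card's estimate and 1.90 Å in the calculation. By how far its bonds have changed, this is an early transition state.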